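`C(CC(=O)N1CCC[C@H:7]1[C:6](=[O:4])[N:2]1[CH2:5]CC[C@H:1]1[c:3]1nnn(n1)C)Cc1ccccc1`

The part that moves is the bond C6-N2, which joins a carbonyl carbon to the nitrogen of a five-membered ring in this molecule: `C(CC(=O)N1CCC[C@H:7]1[C:6](=[O:4])[N:2]1[CH2:5]CC[C@H:1]1[c:3]1nnn(n1)C)Cc1ccccc1`. What happens here is a rotation about the bond from carbon to nitrogen of a tertiary amide. N2 carries C1 and C5 of its own ring along with C6. C1 bears a methyl-substituted tetrazole through C3, while C6 bears O4 and C7, a member of another five-membered ring whose nitrogen carries the phenylbutanoyl arm. Behind the coordinates and energies stands the neural network potential OrbMol v2.

The forecaster read the start as the crowded form, with the tetrazole-bearing C1 facing C7. Turning to the end was judged to relieve the contact between the two substituted ring carbons, although bringing the electron-rich tetrazole toward O4 was thought to give back part of that gain. Folding of the phenylbutanoyl arm in the gas phase added uncertainty, and the end was placed modestly below the start. The barrier was traced to the loss of donation from the nitrogen lone pair into the carbonyl, and the absence of polar surroundings in the gas phase was taken to lower it. The electron-withdrawing tetrazole on C1 and the already destabilised start were both counted as lowering it further. At the transition state, the forecaster pictured N2 pyramidalising and C6-N2 lengthening as it lost its double-bond character.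

The potential mimics ωB97M-V with def2-TZVPD. The path joins the start to the end through a saddle point. Gas-phase electronic energy is meant, counted from the first minimum. The calculation finds a 19.8 kcal/mol barrier. The path began from a single initial conformer. The step ends 1.5 kcal/mol above its start, leaving a barrier of 18.3 kcal/mol for the way back. The guess for the barrier, 16.0 kcal/mol, lay 3.8 kcal/mol too low. For end minus start the forecast came to -1.0 kcal/mol, 2.5 kcal/mol too low.

At the start C5 stands on the side of O4, and at the end C1 does. C6-N2 moves from 1.35 Å through 1.43 Å at the saddle point to 1.35 Å. The forecast of 1.44 Å for the axis at the transition state turned out 0.01 Å too long. At the transition state the total of the bond angles around N2 comes to about 335°; it is 358° at the start and 359° at the end. C6-O4 is 1.20 Å at the transition state, against 1.22 Å at the start and 1.22 Å at the end. C6-C7 keeps the value 1.53 Å from start to end. At the saddle point the torsion O4-C6-N2-C5 comes to 52°; it is about 5° at the start and about -175° at the end. The torsion O4-C6-N2-C1 reads -72° at the saddle, against about 170° at the start and about -5° at the end. At the transition state both groups on N2 lean toward O4, one on each face of the carbonyl plane. The group joined through C3-C1 turns as well. Just one of the two paths over the top was computed.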